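In the alcohol `Fc1cccc([CH2:4][OH:8])c1`, the carbon C4 is a methylene carbon joined directly to a benzene ring. C4 bears the hydroxyl oxygen O8 and two hydrogens, one of them H4, and O8 bears H8. The ring carries a fluorine atom in the meta position, with one ring carbon between the carbon that bears fluorine and the carbon that bears C4. In the aldehyde `C[CH:6]=[O:2]`, the carbon C6 bears a methyl group and one hydrogen and is doubly bonded to O2. Both molecules are neutral, and no atom in either carries a formal charge. The reaction as drawn is `Fc1cccc([CH2:4][OH:8])c1.C[CH:6]=[O:2]>>Fc1cccc([CH:4]=[O:8])c1.C[CH2:6][OH:2]`. The step drawn here, read from left to right, is an uncatalysed transfer of two hydrogens from an alcohol to a carbonyl group. The alcohol gives up H4 from C4 and H8 from O8, and the aldehyde takes up both hydrogens. Two bonds break, H4-C4 and O8-H8, and two bonds form, H4-C6 and H8-O2. H4 thus passes from one carbon to another, and H8 passes from one oxygen to another. C4-O8 rises to a double bond, and C6-O2 drops to a single bond. The fluorine atom, the benzene ring and the methyl group stand as drawn on both sides of the reaction. The new aldehyde `[O:8]=[CH:4]c1cccc(F)c1` has C4 bearing one hydrogen and doubly bonded to O8. In ethanol, `C[CH2:6][OH:2]`, C6 bears the former H4 beside its methyl group and its own hydrogen, and O2 bears the former H8 as a new hydroxyl group. On geometries from B3LYP-D3(BJ)/def2-SVP throughout: electronic energies in the gas phase, with barriers from the separated molecules. This step's barrier is 25.4 kcal/mol at M06-2X/def2-TZVP and 26.9 kcal/mol at ωB97M-V/def2-TZVP: it moves by +1.5 kcal/mol. The 123 steps of its class computed alike show +1.3 kcal/mol in the median for that change, eight of ten between +1.0 kcal/mol and +1.6 kcal/mol: this step lies inside that span. Add the class's median to a barrier at M06-2X/def2-TZVP: in eight of ten or more of these steps the sum lay within 0.3 kcal/mol of the barrier at ωB97M-V/def2-TZVP; on a next step of the class allow for as much. For this step the sum is 26.7 kcal/mol and the barrier at ωB97M-V/def2-TZVP 26.9 kcal/mol: 0.2 kcal/mol apart, within the allowance; with nothing added the two barriers lie 1.5 kcal/mol apart; this step is one of the 123 steps counted.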